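Student: How close can one come to the barrier and the transition-state geometry of this cycloaddition from the drawn structures alone?

A fair way to answer is to follow somebody who tried. The forecaster could see the two reactants, the product, the list of bonds that change, and the method by which the answer would be judged. It could see no energy, no length and no bond order of the calculation.

Let me set the scene as it is drawn. The whole step is `CC[c:7]1o[cH:6][cH:9][cH:1]1.O=C[C:2](F)=[CH2:3]>>CC[C@:7]12O[C@H:6]([CH:9]=[CH:1]1)[C@@:2](F)(C=O)[CH2:3]2`. To fix the names, partner A is `CC[c:7]1[cH:1][cH:9][cH:6]o1`, which bears C1, C6, C7 and C9, and partner B is `[CH2:3]=[C:2](F)C=O`, which bears C2 and C3. Partner A is a five-membered ring with one oxygen, and its ethyl group stands on C7. In partner B the fluorine and the aldehyde group both stand on C2, while C3 is a plain methylene end. C7-C3 forms and C6-C2 forms, and the product is a bicycle with an oxygen bridge. At the saddle point the reacting atoms make a ring of six atoms, in the exo arrangement, with partner B s-cis.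

Now the reasoning from those drawings. The forecaster reasoned that the aldehyde group pulls electron density out of the double bond of partner B, so that C3 should be the end that is attacked. It thought that the ethyl group on C7 would feed density into that carbon and would steady any positive character arising there (probably a mistake, since the ethyl group mainly makes the far end, C6, more nucleophilic, and bonding at C7 puts the positive character on C6, C1 and the ring oxygen). The bond from C7 to C3 was therefore expected to be the short one at the transition state. The forecaster argued from the same premise that C6 has no such help, and noted that C2 carries two groups, so the bond from C6 to C2 should still be long there. On the energy, the forecaster reasoned that partner A gives up the special stability of its ring in exchange for two new single bonds, so the step should release only a limited amount of energy. From this it inferred that the transition state would lie in the middle of the path. The forecaster judged that neither the exo arrangement nor the s-cis shape would lend extra stabilisation, so the barrier should be that of an uncatalysed cycloaddition of this kind with some help from the aldehyde group.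

Then comes the geometry as optimised. For the bond at the methylene end, the saddle point has C7-C3 measuring 1.89 Å at the transition state. On this distance, the forecast of 2.15 Å for C7-C3 came out 0.26 Å too long. The other new bond appears as C6-C2 measuring 2.45 Å. The forecast of 2.50 Å for C6-C2 came out 0.05 Å too long, which counts as a hit.

How far have the two bonds come at that point? A word on the measures is needed here: charges are IAO charges and bond orders are Wiberg bond orders in the IAO basis, at B3LYP-D3(BJ)/def2-SVP. By these measures C7-C3 has made 59% of its change in bond order at the transition state, and C6-C2 has made 26% of its change in bond order. The calculation adds that on average the two forming bonds stand at 43% of their change in bond order. As to where the saddle point lies on the path, the blind forecast that the transition state would be central holds: the saddle point is central.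

Charge moves between the two molecules as well: partner A has given up 0.21 e of charge at the transition state.

What remains is the energy, and it needs its convention stated once: the level is ωB97M-V/def2-TZVP//B3LYP-D3(BJ)/def2-SVP in the gas phase and the energies are given in electronic energy, unless something else is named; a barrier is counted from the separated molecules. The reaction as a whole has a reaction energy in electronic energy between the separate, relaxed molecules of the two sides at ωB97M-V/def2-TZVP//B3LYP-D3(BJ)/def2-SVP in the gas phase that comes to -14.8 kcal/mol. For the climb to the saddle point, the geometry method itself yields a 12.8 kcal/mol barrier in electronic energy above the separated molecules at B3LYP-D3(BJ)/def2-SVP in the gas phase. The energy evaluated on that geometry is a 17.7 kcal/mol barrier in electronic energy above the separated molecules at ωB97M-V/def2-TZVP//B3LYP-D3(BJ)/def2-SVP in the gas phase. Here the blind forecast of 19.0 kcal/mol for the barrier in electronic energy above the separated molecules at ωB97M-V/def2-TZVP//B3LYP-D3(BJ)/def2-SVP in the gas phase came out 1.3 kcal/mol too high, which counts as a hit.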